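I start from the two drawings. The hydrogen member is `O=[c:4]1o[cH:1][cH:5][nH:7]1`, a five-membered ring. The amino member is `N[c:5]1[cH:1]o[c:4](=O)[nH:7]1`, the same ring with an amino group where the hydrogen stood. The varied position is C5. I check where C5 sits. C5 is bonded to N7 on one side and to C1 on the other. N7 gives up its bond to C4: N7-C4 breaks. C1 takes that carbon over: C4-C1 forms. C5 itself keeps all its ring neighbours, and it stands next to both atoms that trade a bond. The product is `[H]/[N:7]=[CH:5]/[CH:1]1O[C:4]1=O`, a three-membered ring that carries an imine arm; with the amino group it is `[H]/[N:7]=[C:5](\N)[C@@H:1]1O[C:4]1=O`. As drawn, N7-C5 rises to a double bond and C1-C5 drops to a single bond.

Before any number, the forecast from the structures alone. The forecaster pictured C1 as a carbon nucleophile that attacks C4. It reasoned that the lone pair of the amino nitrogen would push into the double bond between C5 and C1 and should sharpen that attack. It thought that C5 would run short of electrons at the saddle point, and that the amino group would share this burden over two nitrogens. The forecaster assumed that the same donation would help the reactant ring to a weaker degree. It expected the amino member to have the lower barrier, by a gap of moderate size.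

Now I need energies, and what follows is electronic energy at ωB97M-V/def2-TZVP on geometries from B3LYP-D3(BJ)/def2-SVP in the gas phase wherever nothing else is named, with each barrier counted from the minimum at the reactant end of the path. On the order of the two barriers, the blind forecast that the amino member would have the lower barrier holds: the barrier in electronic energy above the minimum at the reactant end of the path at ωB97M-V/def2-TZVP//B3LYP-D3(BJ)/def2-SVP in the gas phase for the hydrogen member, 83.9 kcal/mol, is higher than that for the amino member, 68.4 kcal/mol. As for the size of the gap, the blind forecast of 6.0 kcal/mol for the gap by which the amino member would lie below the other, both barriers taken in electronic energy above the minimum at the reactant end of the path at ωB97M-V/def2-TZVP//B3LYP-D3(BJ)/def2-SVP in the gas phase, came out 9.5 kcal/mol too small. Put as one difference, the barrier in electronic energy above the minimum at the reactant end of the path at ωB97M-V/def2-TZVP//B3LYP-D3(BJ)/def2-SVP in the gas phase of the amino member lies 15.5 kcal/mol below that of the hydrogen member.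

Next I look at each saddle point, where the reacting atoms form a ring of four. For that, the bond orders are of Wiberg's kind, in the IAO basis and the charges are IAO charges, at B3LYP-D3(BJ)/def2-SVP. I take the breaking bond, which touches N7, a neighbour of C5. The calculation finds that the share of its change in bond order that N7-C4 has made at the transition state of the amino member, 55%, is smaller than that at the transition state of the hydrogen member, 70%. Then the forming bond, at the other neighbour of C5: the share of its change in bond order that C4-C1 has made at the transition state of the hydrogen member, 41%, is smaller than that at the transition state of the amino member, 56%. Within each member I ask how the two bonds stand against each other. In the one, N7-C4 is further along than C4-C1 at the transition state of the hydrogen member. In the other, C4-C1 and N7-C4 are about equally far along at the transition state of the amino member. On the path as a whole, the transition state is central in both members. For the charges, the charge on C4 at the transition state of the amino member, 0.58 e, is more negative than that at the transition state of the hydrogen member, 0.61 e, and the two members are about the same in the charge on N7 and the charge on C1, all at the transition state. At the product end, the reaction energy in electronic energy between the minima at the two ends of the path at ωB97M-V/def2-TZVP//B3LYP-D3(BJ)/def2-SVP in the gas phase for the hydrogen member, 45.2 kcal/mol, is higher than that for the amino member, 34.6 kcal/mol. How does the progress of the breaking bond go with the barrier here?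

In this pair the lower barrier in electronic energy above the minimum at the reactant end of the path at ωB97M-V/def2-TZVP//B3LYP-D3(BJ)/def2-SVP in the gas phase goes with the smaller share of its change in bond order that N7-C4 has made at the transition state.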